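The bonds to be made in `[CH2:7]=[S+:4][O-:1].c1coc([C:6]#[CH:9])n1>>c1coc([C:6]2=[CH:9][O:1][S:4][CH2:7]2)n1` are C7-C6 and O1-C9. As drawn, from left to right, this step is a 1,3-dipolar cycloaddition of a sulfine (a thiocarbonyl oxide) to an alkyne. The sulfine on the left is a chain of three heavy atoms: the methylene carbon C7 is doubly bonded to S4, which carries the formal positive charge, and S4 is singly bonded to O1, which carries the formal negative charge. The alkyne has one hydrogen on C9 and an oxazole ring on C6, attached through the ring carbon that lies between the ring oxygen and the ring nitrogen. The new carbon-carbon bond links the methylene carbon to the alkyne carbon bearing the oxazole ring, and the new carbon-oxygen bond links the sulfine oxygen to the alkyne carbon bearing hydrogen. On the right stands one molecule with no formal charges, a five-membered ring in which oxygen and sulfur are neighbours. No bond is lost outright: C7-S4 drops to a single bond, and C6-C9, triple in the alkyne, drops to a double bond inside the ring. In the product, the oxazole ring stands on the doubly bonded ring carbon C6. All energies are electronic energies in the gas phase; only the level of the energy changes: the geometries are those of B3LYP-D3(BJ)/def2-SVP; reaction energies are differences between the separate, relaxed molecules of the two sides. For this step the calculation gives a reaction energy of -72.2 kcal/mol at B3LYP-D3(BJ)/def2-SVP and of -58.6 kcal/mol at ωB97M-V/def2-TZVP; the shift is +13.6 kcal/mol. Within the class, over 679 counted steps, shifts run from +9.0 kcal/mol to +13.7 kcal/mol in eight cases of ten, with a median of +11.6 kcal/mol; this step, one of those counted, lies inside that span. With a further step of this class in hand, add 11.6 kcal/mol to the value at B3LYP-D3(BJ)/def2-SVP, and the result estimates its reaction energy at ωB97M-V/def2-TZVP, allowing 2.6 kcal/mol, as far as that span reaches from the median; that margin is on the change of level alone. On this step: -72.2 kcal/mol plus 11.6 kcal/mol gives -60.6 kcal/mol, against -58.6 kcal/mol at ωB97M-V/def2-TZVP; the difference, 2.0 kcal/mol, is inside the margin.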